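`CN(C)C(=O)[CH:4]=[N+:9]=[N-:1].C/[CH:6]=[CH:7]/C=O`

Student: what would somebody guess from the drawings alone about how these two molecules join, and how close does that guess come?

Let me begin with the forecaster's first thought on seeing the structures. The forecaster reasoned that a diazo compound would add across the carbon-carbon double bond of an unsaturated aldehyde to close a ring. The forecaster thought that the dimethylamide group on C4 would take away some of the eagerness of the diazo carbon to attack. It reasoned, mistakenly, that the aldehyde group on C7 should make C7 the end that receives this attack; that group in fact makes the far carbon, C6, the electrophilic end. On that mistaken premise, the stronger orbital interaction was expected between C4 and C7. The forecaster judged the terminal nitrogen N1 to be the weaker attacker, and it thought, following its mistake about the electrophilic end, that C6 with its methyl group would be a poorer target. From this it expected an uneven transition state, with C4-C7 the shorter contact, and it expected N1-C6 to stay clearly longer. For the barrier the forecaster assumed that both partners would be held back somewhat for their orbital match, and it expected a value in the middle of the range it thought usual for such ring closures. The forecaster argued that making two single bonds and a ring should release a good deal of energy, and its guess for the transition state was early.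

Now to the names and to what can be read off the drawings. In the calculation partner A is `CN(C)C(=O)[CH:4]=[N+:9]=[N-:1]`, which bears N1, C4 and N9, and partner B is `C/[CH:6]=[CH:7]/C=O`, which bears C6 and C7. C4-C7 forms and N1-C6 forms, and the product holds a ring of five atoms made of C4, N9, N1, C6 and C7. The reacting atoms also make up a ring of five atoms at the saddle point.

Geometry comes next. The optimised saddle point has a C4-C7 distance of 2.29 Å at the transition state. On that carbon-carbon contact, the forecast of 2.20 Å for C4-C7 was 0.09 Å too short, which counts as a hit. The other new contact shows an N1-C6 distance of 2.05 Å. The forecast of 2.65 Å for N1-C6 was 0.60 Å too long.

How high is the climb? A convention is needed here: the level is ωB97M-V/def2-TZVP//B3LYP-D3(BJ)/def2-SVP in the gas phase and the energies are given in electronic energy, unless something else is named; a barrier is counted from the complex of the two partners. The calculation gives a barrier in electronic energy above the complex of the two partners at ωB97M-V/def2-TZVP//B3LYP-D3(BJ)/def2-SVP in the gas phase that comes to 21.4 kcal/mol. As for the height, the blind forecast of 20.0 kcal/mol for the barrier in electronic energy above the complex of the two partners at ωB97M-V/def2-TZVP//B3LYP-D3(BJ)/def2-SVP in the gas phase was 1.4 kcal/mol too low, which counts as a hit.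

The remaining question is where on the path the saddle point lies. For this, charges are IAO charges and bond orders are Wiberg bond orders in the IAO basis, at B3LYP-D3(BJ)/def2-SVP. By that count, C4-C7 stands at 33% of its change in bond order at the transition state, and N1-C6 stands at 42% of its change in bond order. In the computed structure the two forming bonds have made 38% of their change in bond order on average. Regarding the position along the path, the blind forecast that the transition state would be early holds: the transition state is early.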